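Which bonds change when diazomethane adds to this nitroalkene, and how high is the barrier?

Start with the groups on the reacting atoms, which you can read straight from the reaction as drawn: `[CH2:7]=[N+:1]=[N-:5].CC/[CH:6]=[CH:9]/[N+](=O)[O-]>>CC[C@H:6]1[CH2:7][N:1]=[N:5][C@@H:9]1[N+](=O)[O-]`. On the left stands the diazo partner, a chain of three atoms. C7 is a methylene carbon with two hydrogens and no other substituent, double-bonded to N1, and N1 is double-bonded to the end nitrogen N5. As drawn, N1 bears a formal positive charge and N5 a formal negative charge. The second partner is an alkene with one hydrogen on each of its two carbons. C6 bears an ethyl group. C9 bears the nitro group, whose nitrogen carries its own formal positive charge and one of whose oxygens carries a formal negative charge.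

Now follow the atoms into the product. The two ends of the diazo chain, C7 and N5, each attach to an alkene carbon: C7 goes to the ethyl-bearing C6, and N5 goes to the nitro-bearing C9. Thus two bonds form, C7-C6 and N5-C9, and they close a five-membered ring of C6, C7, N1, N5 and C9. C7-N1 drops to a single bond, and C6-C9 drops to a single bond. N1-N5 is drawn as a double bond on both sides of the arrow, and in the product its two nitrogens carry no formal charge. C7 is now a ring methylene between C6 and N1. C6 and C9 are ring carbons, each with one hydrogen and its substituent, and both are stereocentres. The ethyl and nitro groups come through as drawn, and nothing leaves: every atom of both partners ends up in the one product.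

What remains is the height of the barrier for this change.

Energies are electronic, at B3LYP-D3(BJ)/def2-SVP; the barrier is counted from the complex of the two partners; each number in a solvent rests on single points at the gas-phase geometries and is set against the gas phase; 0.5 kcal/mol or less counts as about the same. For this addition the calculation gives a barrier of 12.0 kcal/mol in the gas phase. For acetonitrile, the conductor-like model lowers the barrier by 3.0 kcal/mol; SMD lowers it by 2.7 kcal/mol. For toluene, the conductor-like model lowers the barrier by 1.5 kcal/mol; SMD lowers it by 1.1 kcal/mol. In the conductor-like model the barrier comes out 1.5 kcal/mol lower in acetonitrile than in toluene. The charges are IAO charges. The labelled atoms are the methylene carbon C7, the diazo nitrogens N1 and N5, and the alkene carbons C6 and C9; at them C7-C6 and N5-C9 form, and C7-N1 and C6-C9 drop to single bonds. At the transition state the labelled atoms bear 0.23 e less charge, signs aside, than at the reactant end of the path. In every 100 steps computed alike whose labelled atoms bear over 0.10 e less charge, signs aside, at the transition state, acetonitrile in the conductor-like model lowers the barrier in 31, raises it in 33 and leaves it about the same in 36: this step belongs to the 31 with the lower barrier; in SMD acetonitrile lowers this step's barrier.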